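I start from the drawing: `C[C:4]([CH3:10])=[C:3](C)[CH-:7][N+:1]#[C:8]c1cccc(Cl)c1>>C[C:4](=[CH2:10])/[C:3](C)=[CH:7]\[N:1]=[CH:8]\c1cccc(Cl)c1`. C8 is the nitrile carbon, and it carries the chlorophenyl ring. N1 sits between C8 and C7 and bears the formal positive charge. C7 has one hydrogen and the formal negative charge. C7 is bonded to C3, which carries a methyl group. C3 is double-bonded to C4, and C4 carries two methyl groups. One of these is C10, which holds H10.

The step drawn here, read from left to right, is a [1,6] shift of hydrogen from a methyl group, cis to the dipole on the far carbon of the vinyl group, to the nitrile carbon of a C-vinyl nitrile ylide, giving a 2-azatriene.

Now I list the changes. H10-C10 breaks. H10-C8 forms. C10-C4 rises to a double bond, and so does C3-C7. C4-C3 drops to a single bond, and N1-C8 drops from a triple to a double bond. The product has no formal charges. That gives me my questions. How stretched are the two bonds to H10 at the transition state? Does one of them run ahead? Where does the transition state lie between the two ends? How high is the climb, and where does the step finish?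

I take the breaking bond, where the calculation has an H10-C10 distance of 1.11 Å at the reactant end of the path. The optimised saddle structure shows lengths of 1.47 Å for H10-C8 and 1.28 Å for H10-C10 at the transition state. The new bond ends with an H10-C8 distance of 1.10 Å at the product end of the path.

Lengths are settled, so I turn to bonding. By bond order is meant the Wiberg bond order in the IAO basis, by charge the IAO charge, at B3LYP-D3(BJ)/def2-SVP. How far has each of the two bonds come? I find an H10-C10 bond order of 0.57 at the transition state beside an H10-C8 bond order of 0.36. H10-C10 has covered 40% of the way to its product bond order, and H10-C8 has covered 39% of the way to its product bond order. At the transition state, H10-C10 and H10-C8 are about equally far along. The two forming and breaking bonds have made 39% of their change in bond order on average at the transition state, and I place the structure accordingly: the transition state is early.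

What about the carbon chain? It shows a C10-C4 bond order of 1.23 at the transition state, a C3-C7 bond order of 1.27 and a C4-C3 bond order of 1.49. At the nitrogen end I see a C7-N1 bond order of 1.43. Is there a break anywhere along the way? Along the path the bonds change in one stage.

Does H10 change its charge in transit? The calculation pairs H10 with a charge of 0.13 e at the reactant end of the path with H10 with a charge of 0.12 e at the transition state.

That leaves the energy. What follows is electronic energy at ωB97M-V/def2-TZVP on geometries from B3LYP-D3(BJ)/def2-SVP in the gas phase, with each barrier counted from the minimum at the reactant end of the path, wherever nothing else is named. How high is the climb? The step needs a barrier of 13.2 kcal/mol in electronic energy above the minimum at the reactant end of the path at ωB97M-V/def2-TZVP//B3LYP-D3(BJ)/def2-SVP in the gas phase. Where does it finish? The path closes with a -27.0 kcal/mol reaction energy in electronic energy between the minima at the two ends of the path at ωB97M-V/def2-TZVP//B3LYP-D3(BJ)/def2-SVP in the gas phase.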